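Let's start at the board with what is drawn: `O=C1CC[N+:6](=[CH2:2])[N-:7]1` on the left and `Clc1ccc(C[C:8]#[CH:1])cc1` beside it. In the first molecule N6 carries the formal plus charge and a double bond to the methylene carbon C2. Its neighbour N7 carries the formal minus charge and is bonded to the ring carbonyl carbon. In the second molecule C1 is the terminal alkyne carbon with its hydrogen. C8 is the internal alkyne carbon, and it bears a methylene group leading to a chlorophenyl ring.

Now we draw the whole change: `O=C1CC[N+:6](=[CH2:2])[N-:7]1.Clc1ccc(C[C:8]#[CH:1])cc1>>O=C1CC[N:6]2[CH2:2][C:8](Cc3ccc(Cl)cc3)=[CH:1][N:7]12`.

The step drawn here, read from left to right, is a 1,3-dipolar cycloaddition of an azomethine imine to an alkyne.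

Reading across the arrow, we see two bonds form, C2-C8 and N7-C1. C2-N6 drops to a single bond, and C8-C1 goes from triple to double.

What should the climb cost? The forecaster reasoned that the triple bond carries no activating group. The forecaster judged that the chlorophenyl ring would exert only a small inductive pull. From the structures one would expect a moderate frontier orbital gap. A terminal alkyne should be a somewhat sluggish partner. The forecaster expected a barrier raised by that sluggishness. The forecaster assumed that no strong penalty would come from the substituent.

And where should the step end? The forecaster reasoned that pi bonds would be traded for two new sigma bonds. The forecaster reasoned that the neutral product would quench the charge separation of the dipole. The forecaster concluded that the reaction should run strongly downhill.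

For numbers we need a convention: unless something else is named, an energy here is an electronic energy at ωB97M-V/def2-TZVP on geometries from B3LYP-D3(BJ)/def2-SVP in the gas phase and a barrier is counted from the separated molecules. The calculation gives a barrier of 9.3 kcal/mol above the separated molecules, in electronic energy at ωB97M-V/def2-TZVP//B3LYP-D3(BJ)/def2-SVP in the gas phase. The blind forecast of 15.0 kcal/mol for the barrier in electronic energy above the separated molecules at ωB97M-V/def2-TZVP//B3LYP-D3(BJ)/def2-SVP in the gas phase came out 5.7 kcal/mol too high.

From a second zero we arrive at a barrier of 18.3 kcal/mol above the complex of the two partners, in electronic energy at ωB97M-V/def2-TZVP//B3LYP-D3(BJ)/def2-SVP in the gas phase. How far apart do the two zeros lie on the level of the geometries? Counted from the complex of the two partners the barrier in electronic energy at B3LYP-D3(BJ)/def2-SVP in the gas phase is 10.3 kcal/mol higher than counted from the separated molecules. Keep basis-set superposition in mind: with a double-zeta basis, partners that sit close use each other's basis functions, so the complex and the saddle point both come out a few kcal/mol too low relative to the separated molecules.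

Now we turn to the method behind the energy. On the geometries optimised at B3LYP-D3(BJ)/def2-SVP, the saddle point's and those of the minima on both sides, the barrier in electronic energy above the separated molecules in the gas phase comes to 4.9 kcal/mol at B3LYP-D3(BJ)/def2-SVP, 13.5 kcal/mol at B3LYP/6-31G(d), 9.4 kcal/mol at B3LYP-D3(BJ)/def2-TZVP, 3.4 kcal/mol at PBE0-D3(BJ)/def2-SVP and 9.3 kcal/mol at ωB97M-V/def2-TZVP. Then we take the shifts one method at a time: with B3LYP-D3(BJ)/def2-SVP as the reference, B3LYP/6-31G(d)//B3LYP-D3(BJ)/def2-SVP gives a barrier, counted from the separated molecules, that is 8.6 kcal/mol higher, in electronic energy in the gas phase. Next, with B3LYP-D3(BJ)/def2-SVP as the reference, B3LYP-D3(BJ)/def2-TZVP//B3LYP-D3(BJ)/def2-SVP gives a barrier, counted from the separated molecules, that is 4.5 kcal/mol higher, in electronic energy in the gas phase. And with B3LYP-D3(BJ)/def2-SVP as the reference, PBE0-D3(BJ)/def2-SVP//B3LYP-D3(BJ)/def2-SVP gives a barrier, counted from the separated molecules, that is 1.5 kcal/mol lower, in electronic energy in the gas phase.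

Where does the step lead? We find a reaction energy that comes to -50.6 kcal/mol between the minima at the two ends of the path, in electronic energy at ωB97M-V/def2-TZVP//B3LYP-D3(BJ)/def2-SVP in the gas phase. We also have a reaction energy that comes to -51.6 kcal/mol between the minima at the two ends of the path, in electronic energy at B3LYP-D3(BJ)/def2-SVP in the gas phase. We then write a reaction energy that comes to -59.5 kcal/mol between the separate, relaxed molecules of the two sides, in electronic energy at ωB97M-V/def2-TZVP//B3LYP-D3(BJ)/def2-SVP in the gas phase. The blind forecast of -62.0 kcal/mol for the reaction energy in electronic energy between the separate, relaxed molecules of the two sides at ωB97M-V/def2-TZVP//B3LYP-D3(BJ)/def2-SVP in the gas phase came out 2.5 kcal/mol too low.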